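What can be read off the structures alone, ahead of any number? The reactant `N[C:9]1=[N:2]C[C:6](=O)[C:3]1=O` is a ring of five atoms. C9 carries an amino group and is drawn with a double bond to N2. N2 is joined through a methylene group to C6, which is a ketone carbon. C6 is bonded to C3, a second ketone carbon, and C3 closes the ring back to C9. Two carbonyl groups therefore sit side by side, and the ring nitrogen stands one methylene away from one of them.

The product `N[C:9]([N:2]1C[C:6]1=O)=[C:3]=O` has a different skeleton. N2, the methylene carbon and C6 now make a ring of three atoms, with the carbonyl oxygen still on C6. C3 has left that neighbourhood and keeps only C9 and its oxygen as partners, each drawn with a double bond. Reading the two drawings against each other, C6-N2 forms and C3-C6 breaks. C3-C9 rises to a double bond, and C9-N2 drops to a single bond. The reacting atoms N2, C6, C3 and C9 form a ring of four atoms at the transition state.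

That much is bookkeeping. What has to be known beyond it? How far along is each of the two bonds at a given place on the path? Where does the transition state lie? How high is the barrier? Does the path run in a single stage?

Two conventions come ahead of any number. On the bonds, bond orders are Wiberg bond orders in the IAO basis and charges are IAO charges. On the energies, unless something else is named, an energy here is an electronic energy at B3LYP-D3(BJ)/def2-SVP in the gas phase, and a barrier is counted from the minimum at the reactant end of the path.

The place to look is the pair of distances from C6, one to N2 and one to C3. In the calculation, 25% into the stretch of the path in which the bonds change, the electronic energy at B3LYP-D3(BJ)/def2-SVP in the gas phase stands at 62.8 kcal/mol above the minimum at the reactant end of the path; C6-N2 is 1.91 Å long (bond order 0.25), C3-C6 is 1.73 Å long (0.76).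

What should be checked next? The same two distances again, beyond the middle of the stretch, along with the energy there. The computed path shows that 77% into that stretch the energy stands at 77.8 kcal/mol; C6-N2 is 1.45 Å long (bond order 0.90), C3-C6 is 2.33 Å long (0.07).

At what place does each bond pass the middle of its own change? C6-N2 reaches half of its change at 49% of the stretch of the path in which the bonds change. C3-C6 reaches half of its change at 50% of that stretch.

Where is the top of the path? According to the calculation, the transition state comes at 57% of that stretch. As a verdict on its position, judged by how far the bond changes have come, the transition state is late. On the question of stages, the path has a single stage.

How high is the top itself? The geometry's own level yields an 84.9 kcal/mol barrier in electronic energy above the minimum at the reactant end of the path at B3LYP-D3(BJ)/def2-SVP in the gas phase. A sceptic asks for a second opinion on the same geometries, and that comes out as an 87.4 kcal/mol barrier in electronic energy above the minimum at the reactant end of the path at ωB97M-V/def2-TZVP//B3LYP-D3(BJ)/def2-SVP in the gas phase.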